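The forecaster saw the drawn structures, the bonds that change, the level of theory and the medium; it saw no number of the calculation, neither an energy nor a length. The step as drawn is `CC(C)(C)Oc1ccc(-[c:7]2[n:5][s:3][c:6](=O)[o:8]2)s1>>CC(C)(C)Oc1ccc([C:7]#[N+:5][S-:3])s1.O=[C:6]=[O:8]`. As drawn, from left to right, this step is a loss of carbon dioxide from a 1,3,4-oxathiazol-2-one to a nitrile sulfide.

The heterocycle on the left is a five-membered ring of two carbons, a nitrogen, a sulfur and an oxygen. Going round it, C7 is bonded to N5, N5 to S3, S3 to C6, C6 to O8, and O8 back to C7. C6 also bears an exocyclic oxygen as a carbonyl group. C7 bears a thiophene ring, and a tert-butoxy group stands on that thiophene ring. Two bonds break, C7-O8 and S3-C6. C6 and O8 leave with the exocyclic oxygen as carbon dioxide. C7, N5 and S3 remain on the thiophene ring as a chain, drawn with a triple bond between C7 and N5, a formal positive charge on N5 and a formal negative charge on S3.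

From these structures the forecaster reasoned that both ring bonds would break in one concerted fragmentation. It argued that the formation of carbon dioxide should be a strong driving force, but that the nitrile sulfide should be a reactive, high-energy dipole. The forecaster thought that these two opposing factors would decide the height of the barrier. It reasoned that the thiophene ring with its electron-donating tert-butoxy group could conjugate with the developing triple bond. That conjugation should ease the barrier somewhat. It guessed a value for the barrier from this balance.

For the transition state, the forecaster expected the two breaking bonds to stretch unequally. It reasoned that S3-C6 would start as the longer and weaker bond, and it thought that sulfur would tolerate the developing negative charge. The forecaster concluded that S3-C6 should be stretched further than C7-O8. It guessed a length for each of the two. The forecaster reasoned that carbon dioxide would be nearly formed at that point. It reasoned that the nitrile sulfide would be partly developed and that neither bond would be completely broken. It concluded that the transition state should be central.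

For the energies, barriers are counted from the reactant at its lowest located minimum; unless something else is named they are given in electronic energy, in the gas phase, at ωB97X-D/def2-TZVP//B3LYP-D3(BJ)/def2-SVP. Between the two sides the calculation places a reaction energy of 16.8 kcal/mol in electronic energy between the separate, relaxed molecules of the two sides at ωB97X-D/def2-TZVP//B3LYP-D3(BJ)/def2-SVP in the gas phase. The step itself has a barrier in electronic energy above the reactant at its lowest located minimum at ωB97X-D/def2-TZVP//B3LYP-D3(BJ)/def2-SVP in the gas phase that comes to 39.8 kcal/mol. The blind forecast of 31.0 kcal/mol for the barrier in electronic energy above the reactant at its lowest located minimum at ωB97X-D/def2-TZVP//B3LYP-D3(BJ)/def2-SVP in the gas phase lies 8.8 kcal/mol under the calculated value.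

The geometry comes next. The carbon-oxygen bond of the ring appears as C7-O8 at 1.37 Å at the reactant end of the path and then as C7-O8 at 2.05 Å at the transition state. The forecast of 1.95 Å for C7-O8 is 0.10 Å shorter than the calculated value and counts as a hit. The sulfur-carbon bond of the ring appears as S3-C6 at 1.79 Å at the reactant end of the path and then as S3-C6 at 2.14 Å at the transition state. The forecast of 2.35 Å for S3-C6 is 0.21 Å longer than the calculated value.

How far has each bond travelled? By bond order is meant the Wiberg bond order in the IAO basis, by charge the IAO charge, at B3LYP-D3(BJ)/def2-SVP. At the transition state, C7-O8 is further along than S3-C6, because the bond order of S3-C6 at the transition state, 0.57, is larger than that of C7-O8, 0.27. C7-O8 has covered 74% of the way to its product bond order at the transition state, while S3-C6 has covered 46% of the way to its product bond order. The forecaster's guess that S3-C6 would be stretched further than C7-O8 does not hold. The two emerging fragments show C7-N5 with a bond order of 2.17 and C6-O8 with a bond order of 1.53.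

The atoms leaving as carbon dioxide come next. The carbonyl carbon appears as C6 with a charge of 0.37 e at the reactant end of the path and then as C6 with a charge of 0.50 e at the transition state. The ring oxygen appears as O8 with a charge of -0.30 e at the reactant end of the path and then as O8 with a charge of -0.44 e at the transition state.

The optimised saddle point has a single imaginary frequency of 399i cm-1. C7-O8 makes up 64% of the stretching of the two breaking bonds in the imaginary mode, and S3-C6 makes up 36% of the stretching of the two breaking bonds in the imaginary mode. Along the path the bonds change in one stage, and the step has a synchronicity of 0.76 at the transition state. On average the two breaking bonds stand at 60% of their change in bond order at the transition state. As to the position of the saddle point along the path, the blind forecast that the transition state would be central holds: this is a central transition state.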